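Note to self, on what "the barrier" means for this one saddle point. The bonds, in `Cl[C:11]1=[CH:12][CH:4]=[CH:2][CH2:10][CH2:6]1.N#C/[CH:8]=[CH:9]/C#N>>Cl[c:11]1[cH:12][cH:4][cH:2][cH:10][cH:6]1.N#C[CH2:8][CH2:9]C#N`: H10-C8 and H6-C9 form, H10-C10 and C6-H6 break. H10 goes from C10 to C8, H6 goes from C6 to C9, and C8-C9 drops to a single bond. The chlorine on C11 and the two cyano groups stay where they are. The ring comes out as `Clc1ccccc1`, the alkene as `N#CCCC#N`. The step drawn here, read from left to right, is a transfer of two hydrogens from a dihydroarene to an alkene, drawn as one step.

How high is the saddle point of this step? High in which kind of energy, and counted from where?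

Unless something else is named, an energy here is an electronic energy at ωB97M-V/def2-TZVP on geometries from B3LYP-D3(BJ)/def2-SVP in the gas phase, and a barrier is counted from the separated molecules. On that convention the step has a 30.6 kcal/mol barrier in electronic energy above the separated molecules at ωB97M-V/def2-TZVP//B3LYP-D3(BJ)/def2-SVP in the gas phase. Each further kind of energy below keeps the separated molecules as the zero. Next comes a 27.4 kcal/mol barrier in electronic energy with zero-point energy above the separated molecules at ωB97M-V/def2-TZVP//B3LYP-D3(BJ)/def2-SVP in the gas phase. Enthalpy is the stop after that, at a 26.9 kcal/mol barrier in enthalpy above the separated molecules at ωB97M-V/def2-TZVP//B3LYP-D3(BJ)/def2-SVP in the gas phase.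

The free energy of activation is the difference in free energy between the saddle point and the starting molecules at a stated temperature and standard state, the quantity that enters a rate constant. The harmonic treatment gives a 39.5 kcal/mol barrier in free energy (harmonic, 1 atm) above the separated molecules at ωB97M-V/def2-TZVP//B3LYP-D3(BJ)/def2-SVP in the gas phase. Replacing that treatment of the low modes gives a 40.5 kcal/mol barrier in free energy (low modes after Grimme, 1 atm) above the separated molecules at ωB97M-V/def2-TZVP//B3LYP-D3(BJ)/def2-SVP in the gas phase. Switching the standard state then gives a 38.6 kcal/mol barrier in free energy (low modes after Grimme, 1 M) above the separated molecules at ωB97M-V/def2-TZVP//B3LYP-D3(BJ)/def2-SVP in the gas phase. The harmonic counterpart is a 37.6 kcal/mol barrier in free energy (harmonic, 1 M) above the separated molecules at ωB97M-V/def2-TZVP//B3LYP-D3(BJ)/def2-SVP in the gas phase.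

All of these count from the separated molecules. The two partners also form a complex at the reactant end of the path, a starting point of its own. What does the count look like from there? Above that complex the step has a 36.6 kcal/mol barrier in electronic energy above the complex of the two partners at ωB97M-V/def2-TZVP//B3LYP-D3(BJ)/def2-SVP in the gas phase. The free energy on the same zero comes to a 33.8 kcal/mol barrier in free energy (low modes after Grimme, 1 M) above the complex of the two partners at ωB97M-V/def2-TZVP//B3LYP-D3(BJ)/def2-SVP in the gas phase.

The gap between the two zeros comes next. Counted from the complex of the two partners the barrier in electronic energy at B3LYP-D3(BJ)/def2-SVP in the gas phase is 8.5 kcal/mol higher than counted from the separated molecules. One caution: in a basis of this size each partner borrows the other's basis functions once the two are close, which lowers the complex and the transition state by a few kcal/mol against the separated molecules (basis-set superposition).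

That leaves where the step leads. The path ends with a -39.5 kcal/mol reaction energy in electronic energy between the minima at the two ends of the path at ωB97M-V/def2-TZVP//B3LYP-D3(BJ)/def2-SVP in the gas phase. The step also carries a -37.6 kcal/mol reaction energy in electronic energy between the minima at the two ends of the path at B3LYP-D3(BJ)/def2-SVP in the gas phase.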